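What barrier does the step `C=[C:8](/[N:5]=[N:1]/C)[C:6](N)=O>>C=[C:8]=[N:5][N:1](C)[C:6](N)=O` have at two levels of theory on one set of geometries, where does it stand among the steps of its class, and what is to be allowed for on a next step of that class? The answer starts from the groups on the reacting atoms. C8 is an alkene carbon: it carries a terminal methylene group through a carbon-carbon double bond, and its two other bonds go to the amide carbon C6 and to the azo nitrogen N5. C6 belongs to a primary amide group, and it bears the carbonyl oxygen and the amino group on both sides of the arrow. N5 is bonded to C8 and, by a double bond, to N1, and it carries nothing else. N1 carries a methyl group. Both molecules are neutral and open-chain, and they are isomers. The steps of its class are taken from two public data sets and computed anew: those in which the same pattern of bonds between the same elements forms, breaks and changes in order. In this step the amide carbon C6 changes its partner. The C6-C8 bond breaks and the C6-N1 bond forms, so the amide group passes from C8 across N5 to N1. C8-N5 rises to a double bond, and N5-N1 drops to a single bond. At the saddle point the reacting atoms C6, C8, N5 and N1 form a ring of four atoms. The methylene group on C8, the methyl group on N1, and the oxygen and amino group on C6 keep their bonds. New in the product is a cumulated chain, with C8 double-bonded on one side to the methylene carbon and on the other to N5; N1 now bears the methyl group, N5 and the amide carbon C6. Electronic energies in the gas phase, barriers from the minimum at the reactant end of the path; both levels on geometries from B3LYP-D3(BJ)/def2-SVP. The barrier of this step: 63.1 kcal/mol at B3LYP/def2-SVP; 62.9 kcal/mol at B3LYP-D3(BJ)/def2-SVP; the move, -0.2 kcal/mol. That move has a median of -0.5 kcal/mol in its class (30 steps computed alike) and runs from -1.1 kcal/mol to +0.3 kcal/mol in eight of ten: this step lies inside that span. Between B3LYP/def2-SVP and B3LYP-D3(BJ)/def2-SVP the class's median move is small, -0.5 kcal/mol: on a next step of this class computed alike it is the allowance that counts: 0.8 kcal/mol around the barrier at B3LYP/def2-SVP with the median added, as in eight of ten or more of these steps. This step's own sum, 62.6 kcal/mol, misses its barrier at B3LYP-D3(BJ)/def2-SVP by 0.3 kcal/mol: within the allowance; with nothing added the two barriers lie 0.2 kcal/mol apart; this step is itself among the 30 steps counted.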